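`C=[C:8]=[C:1](N)/[N:6]=[CH:2]/N`

What changes in this ring closure when the group on C2 is amino in one member and methyl in the other?

Start with the drawings, which already tell us a good deal. The amino member is `C=[C:8]=[C:1](N)/[N:6]=[CH:2]/N` and the methyl member is `C=[C:8]=[C:1](N)/[N:6]=[CH:2]/C`. Both chains carry an amino group on C1, and N6 links C1 to C2. C8 is double-bonded to C1 on one side and to a methylene end on the other. The varied group sits on C2 itself, one of the two atoms of the new bond. The labelled step for the amino member is `C=[C:8]=[C:1](N)/[N:6]=[CH:2]/N>>C=[C:8]1[C:1](N)=[N:6][CH:2]1N`. C2-C8 forms and closes a ring of four atoms: C8, C1, N6 and C2. In the same step C1-C8 drops to a single bond, C1-N6 rises to a double bond and C2-N6 drops to a single bond.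

Now think about what the group on C2 might do. The forecaster reasoned that the amino group on C2 would conjugate with the carbon-nitrogen double bond and stabilize the open chain. The forecaster expected that conjugation to be gone in the ring, where C2 would be a saturated carbon carrying two nitrogens. The forecaster thought the transition state would already carry much of that loss. The forecaster thought a methyl group would shift the open chain and the transition state by similar small amounts. The forecaster concluded that the methyl member would have the lower barrier. The forecaster guessed the size of the gap between the two barriers as well.

Energies are given in electronic energy at ωB97M-V/def2-TZVP//B3LYP-D3(BJ)/def2-SVP in the gas phase, unless something else is named, and a barrier is counted from the minimum at the reactant end of the path. The blind forecast that the methyl member would have the lower barrier does not hold: the barrier in electronic energy above the minimum at the reactant end of the path at ωB97M-V/def2-TZVP//B3LYP-D3(BJ)/def2-SVP in the gas phase for the methyl member, 23.7 kcal/mol, is higher than that for the amino member, 20.5 kcal/mol.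

Now the gap between the two barriers. The blind forecast of 3.0 kcal/mol for the gap by which the methyl member would lie below the other, both barriers taken in electronic energy above the minimum at the reactant end of the path at ωB97M-V/def2-TZVP//B3LYP-D3(BJ)/def2-SVP in the gas phase, came out 6.2 kcal/mol too large. In the calculation, the barrier in electronic energy above the minimum at the reactant end of the path at ωB97M-V/def2-TZVP//B3LYP-D3(BJ)/def2-SVP in the gas phase of the amino member lies 3.2 kcal/mol below that of the methyl member.

Next, look at the transition states. Bond orders are Wiberg bond orders in the IAO basis, at B3LYP-D3(BJ)/def2-SVP. The bond to ask about is the one on the carbon that carries the varied group, C2-C8. The amino member shows a C2-C8 distance of 2.14 Å at the transition state of the amino member, and the methyl member shows a C2-C8 distance of 2.17 Å at the transition state of the methyl member. Bond order gives the second view of that same bond: the share of its change in bond order that C2-C8 has made at the transition state of the methyl member, 46%, and that at the transition state of the amino member, 44%, are about the same. As for the place of these saddle points along the path, the transition state is central in both members.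

Where the step ends comes next. The reaction energy in electronic energy between the minima at the two ends of the path at ωB97M-V/def2-TZVP//B3LYP-D3(BJ)/def2-SVP in the gas phase for the methyl member, -17.2 kcal/mol, is lower than that for the amino member, -5.9 kcal/mol.

Last comes a second pair of barriers. The calculation has a 20.4 kcal/mol barrier in electronic energy above the minimum at the reactant end of the path at B3LYP-D3(BJ)/def2-SVP in the gas phase for the amino member. Beside it stands a 23.0 kcal/mol barrier in electronic energy above the minimum at the reactant end of the path at B3LYP-D3(BJ)/def2-SVP in the gas phase for the methyl member.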